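Where do the frontier orbitals of the two molecules lie, and what exactly are the molecules? The step as drawn is `C1C[N+:6]([O-:1])=[CH:9]C1.C[N:3]=[CH2:7]>>C[N:3]1[C@@H:9]2CCC[N:6]2[O:1][CH2:7]1`. As drawn, from left to right, this step is a 1,3-dipolar cycloaddition of a nitrone to an imine. Partner A is `[O-:1][N+:6]1=[CH:9]CCC1`, which bears O1, N6 and C9, and partner B is `[CH2:7]=[N:3]C`, which bears N3 and C7. For all that comes, unless something else is named, an energy here is an electronic energy at ωB97M-V/def2-TZVP on geometries from B3LYP-D3(BJ)/def2-SVP in the gas phase, and a barrier is counted from the complex of the two partners. The calculation places the HOMO of partner A at -5.8 eV at B3LYP-D3(BJ)/def2-SVP and the LUMO of partner A at -0.4 eV at B3LYP-D3(BJ)/def2-SVP. For the other molecule it places the HOMO of partner B at -6.9 eV at B3LYP-D3(BJ)/def2-SVP and the LUMO of partner B at -0.3 eV at B3LYP-D3(BJ)/def2-SVP. Which filled orbital faces which empty one across the narrower gap? The gap from the HOMO of partner A to the LUMO of partner B at B3LYP-D3(BJ)/def2-SVP, 5.5 eV, is smaller than the gap from the HOMO of partner B to the LUMO of partner A at B3LYP-D3(BJ)/def2-SVP, 6.5 eV. Does that settle which partner gives electrons? That question has to wait for the transition state.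

Now the structures. Partner A is a ring of five atoms. N6 bears a positive formal charge, O1 a negative one, and N6 is double-bonded to C9, which carries one hydrogen. In partner B, N3 carries the methyl group and is double-bonded to C7, a methylene end. Two bonds form, C9-N3 and O1-C7, and they close a new ring of five atoms through N6. C9-N6 drops to a single bond. N3-C7 drops to a single bond.

Does all of this happen in one stage, how long are the new bonds at the saddle point, and how far have they come? The path has a single stage. The saddle point carries a single imaginary frequency of 440i cm-1. The reacting atoms form a ring of five atoms in this endo transition state, with 1.95 Å for C9-N3 and 2.03 Å for O1-C7 at the transition state. To judge progress, by bond order is meant the Wiberg bond order in the IAO basis, by charge the IAO charge, at B3LYP-D3(BJ)/def2-SVP. The two new bonds stand at C9-N3 with a bond order of 0.46 at the transition state and O1-C7 with a bond order of 0.39. The two forming bonds have made 42% of their change in bond order on average. Where on the path does that place the structure? This is a central transition state.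

Has either partner handed charge to the other by this point? The optimised structure has a net charge of 0.01 e on partner A at the transition state and a net charge of -0.01 e on partner B at the transition state. What does it cost to bend each partner into shape, and what comes back from their contact? The 18.9 kcal/mol of electronic energy to distort partner A, the 6.0 kcal/mol of electronic energy to distort partner B and the electronic interaction energy of -18.6 kcal/mol between them add up to the barrier of 6.3 kcal/mol in electronic energy above the separated molecules at B3LYP-D3(BJ)/def2-SVP in the gas phase. How high is the climb from the complex? The step has a barrier of 15.1 kcal/mol in electronic energy above the complex of the two partners at ωB97M-V/def2-TZVP//B3LYP-D3(BJ)/def2-SVP in the gas phase. Where does it end? The path closes with a reaction energy of -17.9 kcal/mol in electronic energy between the minima at the two ends of the path at ωB97M-V/def2-TZVP//B3LYP-D3(BJ)/def2-SVP in the gas phase.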